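`Clc1ccc[n:7]c1.C[C:2](=[O:3])[O:4][OH:8]`

The bonds that have to be made and broken, N7-O8, H8-O3, O8-H8 and O8-O4, all stand in this drawing: `Clc1ccc[n:7]c1.C[C:2](=[O:3])[O:4][OH:8]>>Clc1ccc[n+:7]([O-:8])c1.C[C:2]([OH:3])=[O:4]`. The step drawn here, read from left to right, is an oxidation of a pyridine at nitrogen to its N-oxide by a peracid. On the left are two molecules. The pyridine carries a chlorine on a ring carbon, with one ring carbon between that carbon and the ring nitrogen N7. The peracid is peracetic acid, whose acid end runs from the carbonyl oxygen O3 through C2 to O4, then on to O8 and H8: a peroxide link O8-O4 with the hydrogen at its outer end. On the right are again two molecules: the N-oxide, in which the oxygen O8 stands on N7, and acetic acid. O8 gives up both of its bonds on the left: O8-O4 breaks and O8-H8 breaks. N7-O8 is the new bond, and it is the one bond that O8 has on the right. H8-O3 forms, which puts H8 on the oxygen that was the carbonyl oxygen of the peracid. In the same step C2-O3 drops to a single bond and O4-C2 rises to a double bond. O4, once part of the peroxide link, is the carbonyl oxygen of acetic acid, and O3 is its hydroxyl oxygen. N7 carries a formal positive charge in the N-oxide and O8 a formal negative charge; on the left both atoms are uncharged. For both reaction energies the reactant side's energy is taken off the product side's: a difference between the separate, relaxed molecules of the two sides; geometries, harmonic frequencies and energies are all computed at B3LYP-D3(BJ)/def2-SVP in the gas phase; throughout this class two molecules become two others. For this step the calculation gives a reaction energy of -24.5 kcal/mol in electronic energy and of -24.0 kcal/mol with zero-point energy: its correction is +0.5 kcal/mol. Zero-point energy is what vibrations hold even at absolute zero: the correction is the product side's zero-point energy less the reactant side's. Leaving the class aside and counting all 2,071 computed steps in which two molecules become two others, none larger than 23 non-hydrogen atoms, the corrections have their median at +1.2 kcal/mol; -0.2 kcal/mol to +1.8 kcal/mol holds four in five; so a step of no known class is estimated by its electronic reaction energy plus 1.2 kcal/mol, with 1.4 kcal/mol as the margin. A step run backwards has the opposite correction, though, so that estimate holds only for steps like those counted. The 58 steps counted for this class have their median correction at +0.6 kcal/mol, and four in five of the corrections lie between +0.5 kcal/mol and +0.7 kcal/mol; the step told here stands at the lower end of that range. The class's rule gives a further step's reaction energy with zero-point energy as its electronic reaction energy plus 0.6 kcal/mol, give or take 0.1 kcal/mol, that range's farthest reach from its median; neither margin says how accurate a reaction energy is at this level: each measures the spread of the correction. The coarser rule, worked on this step, gives -23.3 kcal/mol where the calculation has -24.0 kcal/mol: 0.7 kcal/mol apart, inside the coarser rule's margin of 1.4 kcal/mol. Worked with the class's median, -24.5 kcal/mol plus 0.6 kcal/mol comes to -23.9 kcal/mol, 0.1 kcal/mol from the computed -24.0 kcal/mol, inside the class's margin of 0.1 kcal/mol; of the two the class's rule lands nearer.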